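Before any energy, what actually sits on the reacting atoms? The step as drawn is `F[C:4]([CH:1]=[CH2:9])=[CH2:2].C[C:3]#[C:6]C#N>>C[C:3]1=[C:6](C#N)[CH2:2][C:4](F)=[CH:1][CH2:9]1`. In the diene `[CH2:9]=[CH:1][C:4](=[CH2:2])F` a fluorine stands on C4, next to the methylene end C2, and C1 links C4 to the other methylene end C9. In `C[C:3]#[C:6]C#N` a methyl group sits on C3 and a cyano group on C6, the two ends of the triple bond. Two bonds must form, C9-C3 and C2-C6. C1-C4 rises to a double bond, C9-C1 drops to a single bond, C4-C2 drops to a single bond and C3-C6 drops from a triple to a double bond. The step drawn here, read from left to right, is a Diels-Alder reaction with an alkyne as the dienophile.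

How high should the climb be from these structures alone? The forecaster reasoned that the cyano group on C6 would lower the alkyne's empty orbital and make it reactive. The methyl group on C3 would push back a little and should raise the barrier. And how much energy should the whole step release? The forecaster reasoned that two pi bonds would give way to two sigma bonds, and that the step should be strongly exothermic.

Those are arguments, and a height needs a stated zero and a stated method. Here the level is ωB97M-V/def2-TZVP//B3LYP-D3(BJ)/def2-SVP in the gas phase, energies are told in electronic energy and a barrier is measured from the separated molecules, save where something else is named. On that footing the climb comes out as a barrier of 24.6 kcal/mol at ωB97M-V/def2-TZVP//B3LYP-D3(BJ)/def2-SVP in the gas phase, in electronic energy, above the separated molecules. The blind forecast of 24.0 kcal/mol for the barrier in electronic energy above the separated molecules at ωB97M-V/def2-TZVP//B3LYP-D3(BJ)/def2-SVP in the gas phase proved 0.6 kcal/mol too low, which counts as a hit.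

How firmly does that figure rest on the choice of method? Keeping the structures of the saddle point and of the minima on both sides as B3LYP-D3(BJ)/def2-SVP gave them, the barrier in electronic energy above the separated molecules in the gas phase is 19.4 kcal/mol at B3LYP-D3(BJ)/def2-SVP, 26.2 kcal/mol at B3LYP/6-31G(d), 18.0 kcal/mol at PBE0-D3(BJ)/def2-SVP, 23.3 kcal/mol at ωB97X-D/def2-SVP and 24.6 kcal/mol at ωB97M-V/def2-TZVP. Each of these can be set against the level that supplied the geometries. Take one comparison: in electronic energy in the gas phase, the change from B3LYP-D3(BJ)/def2-SVP to B3LYP/6-31G(d)//B3LYP-D3(BJ)/def2-SVP raises the barrier, counted from the separated molecules, by 6.8 kcal/mol. A second reads: in electronic energy in the gas phase, the change from B3LYP-D3(BJ)/def2-SVP to PBE0-D3(BJ)/def2-SVP//B3LYP-D3(BJ)/def2-SVP lowers the barrier, counted from the separated molecules, by 1.4 kcal/mol. The third completes the set: in electronic energy in the gas phase, the change from B3LYP-D3(BJ)/def2-SVP to ωB97X-D/def2-SVP//B3LYP-D3(BJ)/def2-SVP raises the barrier, counted from the separated molecules, by 3.9 kcal/mol.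

And what do the surroundings change? The barrier, counted from the separated molecules, moves by 0.5 kcal/mol on the way from the gas phase into a conductor-like polarizable continuum model of acetonitrile, at B3LYP-D3(BJ)/def2-SVP, in electronic energy: the two values count as about the same. With a second model of that solvent, the barrier, counted from the separated molecules, moves by 0.9 kcal/mol on the way from the gas phase into the SMD (solvation model based on density) continuum model of acetonitrile, at B3LYP-D3(BJ)/def2-SVP, in electronic energy: the two values count as about the same. Turning to the other solvent, the barrier, counted from the separated molecules, moves by 0.2 kcal/mol on the way from the gas phase into a conductor-like polarizable continuum model of toluene, at B3LYP-D3(BJ)/def2-SVP, in electronic energy: the two values count as about the same. Its second model closes the question: the barrier, counted from the separated molecules, moves by 0.1 kcal/mol on the way from the gas phase into the SMD (solvation model based on density) continuum model of toluene, at B3LYP-D3(BJ)/def2-SVP, in electronic energy: the two values count as about the same.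

Where does the step lead? The path ends with a -62.0 kcal/mol reaction energy at ωB97M-V/def2-TZVP//B3LYP-D3(BJ)/def2-SVP in the gas phase, in electronic energy, between the minima at the two ends of the path. The geometry's own method gives a -59.7 kcal/mol reaction energy at B3LYP-D3(BJ)/def2-SVP in the gas phase, in electronic energy, between the minima at the two ends of the path. The free molecules give a -63.9 kcal/mol reaction energy at ωB97M-V/def2-TZVP//B3LYP-D3(BJ)/def2-SVP in the gas phase, in electronic energy, between the separate, relaxed molecules of the two sides. The blind forecast of -45.0 kcal/mol for the reaction energy in electronic energy between the separate, relaxed molecules of the two sides at ωB97M-V/def2-TZVP//B3LYP-D3(BJ)/def2-SVP in the gas phase proved 18.9 kcal/mol too high.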